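`CC(=O)[CH:9]=[N+:6]=[N-:5].CCO[C:1]#[CH:4]`

Start with the ring of five atoms in which the bonds change: C9, N6, N5, C4 and C1, which you can trace in `CC(=O)[CH:9]=[N+:6]=[N-:5].CCO[C:1]#[CH:4]>>CCO[C:1]1=[CH:4][N:5]=[N:6][C@H:9]1C(C)=O`. On the left you have two molecules. In the first, C9 carries a hydrogen and an acetyl group and is joined to N6, which bears the positive formal charge, while the end atom N5 bears the negative one. In the second, C1 carries the ethoxy group and is triply bonded to C4, which carries a hydrogen. What has to happen to reach the right-hand side? C9-C1 is a new bond, and N5-C4 is a new bond, so two bonds form and a ring closes. C9-N6 drops to a single bond, and C1-C4 is drawn as a double bond in the product. As drawn, from left to right, this step is a 1,3-dipolar cycloaddition of a diazo compound to an alkyne. At the transition state the arrangement is s-cis: the non-reacting carbonyl group on C9 has its oxygen on the same side of its bond to C9 as the double bond C9-N6.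

So how high is the barrier of this step? And is there one answer, or several, for one and the same saddle point? Let us fix the convention: barriers are counted from the separated molecules; unless something else is named they are given in electronic energy, in the gas phase, at ωB97M-V/def2-TZVP//B3LYP-D3(BJ)/def2-SVP. The calculation gives the step a 19.2 kcal/mol barrier above the separated molecules, in electronic energy at ωB97M-V/def2-TZVP//B3LYP-D3(BJ)/def2-SVP in the gas phase.

Now walk through the kinds of energy, one at a time. What comes next after the bare electronic energy? Zero-point energy, and with it the step has a 20.1 kcal/mol barrier above the separated molecules, in electronic energy with zero-point energy at ωB97M-V/def2-TZVP//B3LYP-D3(BJ)/def2-SVP in the gas phase. Turn to enthalpy, and you meet a 19.6 kcal/mol barrier above the separated molecules, in enthalpy at ωB97M-V/def2-TZVP//B3LYP-D3(BJ)/def2-SVP in the gas phase. What about free energy? Here the computed step carries a 32.8 kcal/mol barrier above the separated molecules, in free energy (harmonic, 1 atm) at ωB97M-V/def2-TZVP//B3LYP-D3(BJ)/def2-SVP in the gas phase. You can also see this as a shift at the geometry level: going from electronic energy to free energy (harmonic, 1 atm) at B3LYP-D3(BJ)/def2-SVP in the gas phase raises the barrier, counted from the separated molecules, by 13.6 kcal/mol. Treat the low modes differently, and the figure for the same saddle point is a 33.3 kcal/mol barrier above the separated molecules, in free energy (low modes after Grimme, 1 atm) at ωB97M-V/def2-TZVP//B3LYP-D3(BJ)/def2-SVP in the gas phase.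

One choice remains, the standard state. The standard state of a free energy for dissolved molecules is the reference condition in which every species is taken at a fixed molar concentration, in place of a fixed gas pressure. On that footing you arrive at a 30.9 kcal/mol barrier above the separated molecules, in free energy (harmonic, 1 M) at ωB97M-V/def2-TZVP//B3LYP-D3(BJ)/def2-SVP in the gas phase. With the low modes treated as before, the step has a 31.5 kcal/mol barrier above the separated molecules, in free energy (low modes after Grimme, 1 M) at ωB97M-V/def2-TZVP//B3LYP-D3(BJ)/def2-SVP in the gas phase.

And where does the step lead? The path has a reaction energy of -46.5 kcal/mol between the minima at the two ends of the path, in electronic energy at ωB97M-V/def2-TZVP//B3LYP-D3(BJ)/def2-SVP in the gas phase. The geometry level gives a reaction energy of -42.2 kcal/mol between the minima at the two ends of the path, in electronic energy at B3LYP-D3(BJ)/def2-SVP in the gas phase.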